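`C/[N:7]=[CH:1]/[C:3](C)=[CH:5]\[O:4][SiH:6](C)C>>C[N:7](/[CH:1]=[C:3](/C)[CH:5]=[O:4])[SiH:6](C)C`

`C/[N:7]=[CH:1]/[C:3](C(F)(F)F)=[CH:5]\[O:4][SiH:6](C)C>>C[N:7](/[CH:1]=[C:3](/C(F)(F)F)[CH:5]=[O:4])[SiH:6](C)C`

As drawn, from left to right, either reaction is a 1,5-shift of a silyl group from oxygen to nitrogen.

What stays the same in the methyl member and the trifluoromethyl member is an open chain of five atoms, N7, C1, C3, C5 and O4, with a silyl group at its oxygen end. In each reactant, N7 bears a methyl group and is double-bonded to C1. C1 is joined to C3, and C3 is double-bonded to C5, which carries O4. O4 is bonded to the silicon atom Si6, which holds two methyl groups and one hydrogen. Each reactant is an imine and a silyl enol ether in one chain. In both reactions, N7-Si6 forms and O4-Si6 breaks. As drawn, C1-C3 rises to a double bond, C5-O4 rises to a double bond, N7-C1 drops to a single bond and C3-C5 drops to a single bond. The one group that differs stands on C3: a methyl group in the methyl member, a trifluoromethyl group in the trifluoromethyl member. C3 is the middle atom of the chain, one atom away from N7 on one side and from O4 on the other, and no bond to it forms or breaks. Each product is an open-chain aldehyde, with O4 as the carbonyl oxygen on C5. In it, N7 carries its methyl group, C1 and the silyl group, and C3 keeps its group.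

The two barriers have one kind of zero: the reactant at its lowest located minimum; every barrier below is an electronic energy in the gas phase; gaps of 1.0 kcal/mol or less are left uncalled; no structure is optimised anew for either level: the geometries are those of B3LYP-D3(BJ)/def2-SVP.

The methyl member's barrier stands at 8.8 kcal/mol and the trifluoromethyl member's at 4.6 kcal/mol at M06-2X/def2-TZVP; the trifluoromethyl member's is the lower by 4.2 kcal/mol.

The barriers at ωB97M-V/def2-TZVP are 7.5 kcal/mol for the methyl member and 3.8 kcal/mol for the trifluoromethyl member; the trifluoromethyl member's is the lower by 3.7 kcal/mol.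

Set against M06-2X/def2-TZVP, ωB97M-V/def2-TZVP moves the methyl member's barrier by -1.3 kcal/mol and the trifluoromethyl member's by -0.8 kcal/mol; taken as the trifluoromethyl member's barrier less the methyl member's, the gap is -4.2 kcal/mol at M06-2X/def2-TZVP and -3.7 kcal/mol at ωB97M-V/def2-TZVP, a move of 0.5 kcal/mol.

Taking the counted pairs of the class together, 72 pairs of 62 reactions, the median size of a barrier's move is 1.3 kcal/mol, that of a gap's move 0.4 kcal/mol; 0.7 kcal/mol or less holds for eight of ten gaps; counted over the 51 pairs whose gap is called at M06-2X/def2-TZVP: the same order at ωB97M-V/def2-TZVP in 50, the other order in none, too close to call in 1; this pair is among those counted.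

If a further pair of this class is in question, carry the gap over from M06-2X/def2-TZVP to ωB97M-V/def2-TZVP unchanged and allow 0.7 kcal/mol, which covers eight cases of ten; a barrier by itself moves by 1.3 kcal/mol in the median, at least twice as far as a gap (0.4 kcal/mol); what is counted is how the change of level carries through a pair, not the error of either level.

Worked on this pair: a move of 0.5 kcal/mol, within the 0.7 kcal/mol that eight of ten keep; and the order stands: the lower barrier is the trifluoromethyl member's at M06-2X/def2-TZVP and at ωB97M-V/def2-TZVP.

How often such an estimate holds was counted on some computed cases of the class; for further cases it may hold less often.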